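`O=C(C(F)(F)F)/[CH:7]=[S+:4]/[O-:8].c1ccc(C[C:5]#[CH:6])nc1`

Notes for later, starting from the drawing. On the sulfur partner, C7 carries one hydrogen and a carbonyl group, and the far side of that carbonyl holds a trifluoromethyl group. C7 is double-bonded to S4, which bears the positive formal charge, and S4 holds O8, which bears the negative one. On the alkyne, C6 is the terminal carbon and has its hydrogen. C5 carries a methylene group, and that methylene leads to a pyridine ring, joined at the ring carbon next to the ring nitrogen.

The step as drawn: `O=C(C(F)(F)F)/[CH:7]=[S+:4]/[O-:8].c1ccc(C[C:5]#[CH:6])nc1>>O=C(C(F)(F)F)[C@@H:7]1[S:4][O:8][C:5](Cc2ccccn2)=[CH:6]1`.

As drawn, from left to right, this step is a 1,3-dipolar cycloaddition of a sulfine (a thiocarbonyl oxide) to an alkyne.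

This sulfine has two forms, and this step starts from the one with the larger group on carbon across from the oxygen; its barrier and reaction energy count from that form alone.

Two bonds form, C7-C6 and O8-C5, so the terminal carbon ends up on C7 and the carbon with the methylene ends up on oxygen. C7-S4 drops to a single bond. C6-C5 is drawn triple on the left and double on the right. S4 and O8 stay joined. The product is a five-membered ring with sulfur and oxygen side by side and one carbon-carbon double bond. The carbonyl group and the pyridine ring are drawn the same on both sides, now as substituents on that ring. In the product drawing, S4 and O8 carry no formal charge, and C7 is a stereocentre with its one hydrogen.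

Convention for these notes: unless the sentence names something else, read every energy as electronic energy at B3LYP-D3(BJ)/def2-SVP in the gas phase and every barrier as measured from the complex of the two partners. Also, the bond orders are of Wiberg's kind, in the IAO basis.

Now to the path, with an eye on the two new bonds, C7-C6 and O8-C5. 2% into the stretch of the path in which the bonds change, the electronic energy at B3LYP-D3(BJ)/def2-SVP in the gas phase stands at 15.8 kcal/mol above the complex of the two partners; C7-C6 is 2.63 Å long (bond order 0.06), O8-C5 is 2.57 Å long (0.05).

Where on the path does the transition state lie? The transition state comes at 40% of the stretch of the path in which the bonds change.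

And how far have the bond changes come there? Judged by how far the bond changes have come at the transition state, 31% on average (under 40% early, over 60% late), the transition state is early; the per cent of the stretch says where it lies on the way, which is another measure. Along the path the bonds change in one stage. At the transition state the reacting atoms form a ring of five atoms, s-cis: the oxygen of the carbonyl group on C7 is on the same side of its bond to C7 as C7-S4.

How high is this transition state? The calculation gives a barrier of 24.0 kcal/mol at B3LYP-D3(BJ)/def2-SVP in the gas phase, in electronic energy, above the complex of the two partners. Beside it stands a barrier of 29.5 kcal/mol at ωB97M-V/def2-TZVP//B3LYP-D3(BJ)/def2-SVP in the gas phase, in electronic energy, above the complex of the two partners.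

Back to C7-C6 and O8-C5, on the far side of the transition state. 97% into the stretch of the path in which the bonds change, the electronic energy at B3LYP-D3(BJ)/def2-SVP in the gas phase stands at 29.8 kcal/mol below the complex of the two partners; C7-C6 is 1.59 Å long (bond order 0.96), O8-C5 is 1.46 Å long (0.97).

The path goes on beyond the point at 97% of that stretch: the energy there is still 20.5 kcal/mol above the minimum at the product end of the path.

The step has a -50.3 kcal/mol reaction energy at B3LYP-D3(BJ)/def2-SVP in the gas phase, in electronic energy, between the minima at the two ends of the path. The def2-SVP basis is too small for the bonds of oxidised sulfur. B3LYP-D3(BJ)/def2-SVP puts this step's reaction energy too low: on the same geometries ωB97M-V/def2-TZVP gives -46.0 kcal/mol.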